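`CCC[CH2:8][CH2:4][S@:7](C)=[O:2]>>CCC[CH:8]=[CH2:4].C[S:7][OH:2]`

`COc1ccccc1[CH2:8][CH2:4][S@@:7](C)=[O:2]>>COc1ccccc1[CH:8]=[CH2:4].C[S:7][OH:2]`

The pair shown is made of two reactions of a single class: each time, from left to right as drawn, a sulfoxide syn elimination.

The propyl member and the 2-methoxyphenyl member share the same reacting atoms: C8, H8, C4, S7 and O2. On each left-hand side stands a single molecule, a sulfoxide: S7 carries a methyl group and the oxygen O2 and is bonded to the methylene carbon C4, and C4 is bonded to C8, which carries H8. On each right-hand side stand two separate molecules. One is methanesulfenic acid, in which S7 carries O2 and O2 carries the former H8. The other is an alkene that ends in the methylene carbon C4. The right-hand side has one bond that the left-hand side lacks, H8-O2, and C8-C4 rises to a double bond while S7-O2 drops to a single bond. Two bonds of the left-hand side are gone: H8-C8 and C4-S7. The one group that is changed is the substituent on C8: a propyl chain in the propyl member, a 2-methoxyphenyl ring in the 2-methoxyphenyl member. On both sides this group is bonded directly to C8, an atom whose bonds change; on the right-hand side C8 is a carbon of the double bond. In the 2-methoxyphenyl member the methoxy group stands on the ring carbon adjacent to the one bonded to C8.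

The reaction energies compared are electronic ones, from the single level B3LYP-D3(BJ)/def2-SVP; which member has the lower, that is the more negative, reaction energy is said only for differences above 1.0 kcal/mol; reactants and products keep their gas-phase structures, and the solvent model is applied to these in a single-point calculation; right-hand side less left-hand side, taken between the separate, relaxed molecules of the two sides: that is either member's reaction energy.

In the gas phase the reaction energy of the propyl member is 12.5 kcal/mol and that of the 2-methoxyphenyl member 12.2 kcal/mol: a difference of 0.3 kcal/mol, too close to call.

Taken in a conductor-like polarizable continuum model of acetonitrile, the reaction energy is 14.1 kcal/mol in the propyl member's case and 13.0 kcal/mol in the 2-methoxyphenyl member's, so that the 2-methoxyphenyl member lies 1.1 kcal/mol lower.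

Run the 2-methoxyphenyl member's reaction forwards and the propyl member's backwards, on paper: the energy of that exchange is the 2-methoxyphenyl member's reaction energy less the propyl member's.

The propyl member's reaction energy shifts by +1.6 kcal/mol between the gas phase and the conductor-like model of acetonitrile; the 2-methoxyphenyl member's shifts by +0.8 kcal/mol: the difference goes from -0.3 kcal/mol to -1.1 kcal/mol, a change of 0.8 kcal/mol.

For 80 counted pairs from 76 reactions of the class, 0.9 kcal/mol is the median size of a difference's change, 0.8 kcal/mol that of a reaction energy's shift; in eight pairs out of ten the change is 1.9 kcal/mol or less; of 46 pairs with a lower member in the gas phase, that member is still the lower in the conductor-like model of acetonitrile in 37, the other one in none, and the call is too close in 9; this pair was itself counted for the class.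

If a pair is a new one of this class, take the difference as it stands in the gas phase and use that value in the conductor-like model of acetonitrile: eight pairs out of ten stay within 1.9 kcal/mol; the ranking is kept in 37 of 46 ranked pairs; here the difference is no steadier than a single reaction energy, whose median shift is 0.8 kcal/mol against 0.9 kcal/mol; whether the continuum model is right in itself, these counts do not say.

This pair's own difference changes by 0.8 kcal/mol between the two settings, within the rule's 1.9 kcal/mol; the call is too close in the gas phase; in the conductor-like model of acetonitrile the lower reaction energy belongs to the 2-methoxyphenyl member.

How often such an estimate holds was counted on some computed cases of the class; for further cases it may hold less often.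

The def2-SVP basis is too small for the bonds of oxidised sulfur. On the same geometries the more reliable ωB97M-V/def2-TZVP gives gas-phase reaction energies of +17.7 kcal/mol for the propyl member and +20.0 kcal/mol for the 2-methoxyphenyl member. By those values the propyl member has the lower reaction energy. In acetonitrile, by the same solvent shifts as above, they become +19.3 kcal/mol for the propyl member and +20.8 kcal/mol for the 2-methoxyphenyl member, so there the propyl member has the lower reaction energy, the reverse of the order found above.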